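The ring of atoms in which the bonds change is where I start, and the drawing of the step lets me find it: `CC(=O)[CH:1]=[N+:4]=[N-:5].COC(OC)[C:3]#[C:2]C>>COC(OC)[C:3]1=[C:2](C)[N:5]=[N:4][C@H:1]1C(C)=O`. As drawn, from left to right, this step is a 1,3-dipolar cycloaddition of a diazo compound to an alkyne. At the saddle point the reacting atoms form a ring of five: C1, N4, N5, C2 and C3.

Reading the drawing as a bench chemist, I see C1, the diazo carbon, carrying the carbonyl group and one hydrogen. On the alkyne, C2 bears a methyl group and C3 bears a carbon with two methoxy groups. Two bonds form, C1-C3 and N5-C2. C1-N4 drops to a single bond. C3-C2 is a triple bond on the left of the drawing and a double bond on the right.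

The saddle point and the minima on both sides were optimised at B3LYP-D3(BJ)/def2-SVP, and each other level quoted here is a single point on those geometries. A barrier in a paper is always a barrier at some level, and that leaves me with plain questions. How high is this saddle point at each level? What does the whole step come to? How far apart do the numbers stand from level to level?

To begin with the barrier, unless the sentence names something else, read every energy as electronic energy at B3LYP-D3(BJ)/def2-SVP in the gas phase and every barrier as measured from the separated molecules. The saddle point carries a barrier of 11.3 kcal/mol above the separated molecules, in electronic energy at B3LYP-D3(BJ)/def2-SVP in the gas phase. The opening single point gives a barrier of 13.6 kcal/mol above the separated molecules, in electronic energy at M06-2X/6-31G(d)//B3LYP-D3(BJ)/def2-SVP in the gas phase. Next comes a barrier of 14.8 kcal/mol above the separated molecules, in electronic energy at ωB97X-D/def2-SVP//B3LYP-D3(BJ)/def2-SVP in the gas phase. Beside it stands a barrier of 16.8 kcal/mol above the separated molecules, in electronic energy at ωB97X-D/6-311+G(d,p)//B3LYP-D3(BJ)/def2-SVP in the gas phase. The series closes with a barrier of 16.2 kcal/mol above the separated molecules, in electronic energy at ωB97M-V/def2-TZVP//B3LYP-D3(BJ)/def2-SVP in the gas phase.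

Now the whole step, from the separate starting molecules to the product. The calculation has a reaction energy of -51.2 kcal/mol between the separate, relaxed molecules of the two sides, in electronic energy at B3LYP-D3(BJ)/def2-SVP in the gas phase. The single points, in the order used for the barriers, start with a reaction energy of -56.2 kcal/mol between the separate, relaxed molecules of the two sides, in electronic energy at M06-2X/6-31G(d)//B3LYP-D3(BJ)/def2-SVP in the gas phase. Next comes a reaction energy of -57.8 kcal/mol between the separate, relaxed molecules of the two sides, in electronic energy at ωB97X-D/def2-SVP//B3LYP-D3(BJ)/def2-SVP in the gas phase. Beside it stands a reaction energy of -53.3 kcal/mol between the separate, relaxed molecules of the two sides, in electronic energy at ωB97X-D/6-311+G(d,p)//B3LYP-D3(BJ)/def2-SVP in the gas phase. The series closes with a reaction energy of -53.1 kcal/mol between the separate, relaxed molecules of the two sides, in electronic energy at ωB97M-V/def2-TZVP//B3LYP-D3(BJ)/def2-SVP in the gas phase.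

That leaves the distance of each level from the level of the geometry, taken in the same order. To start, from B3LYP-D3(BJ)/def2-SVP to M06-2X/6-31G(d)//B3LYP-D3(BJ)/def2-SVP the barrier, counted from the separated molecules, rises by 2.3 kcal/mol; both barriers are in electronic energy in the gas phase. Next, from B3LYP-D3(BJ)/def2-SVP to ωB97X-D/def2-SVP//B3LYP-D3(BJ)/def2-SVP the barrier, counted from the separated molecules, rises by 3.5 kcal/mol; both barriers are in electronic energy in the gas phase. Then, from B3LYP-D3(BJ)/def2-SVP to ωB97X-D/6-311+G(d,p)//B3LYP-D3(BJ)/def2-SVP the barrier, counted from the separated molecules, rises by 5.5 kcal/mol; both barriers are in electronic energy in the gas phase. Lastly, from B3LYP-D3(BJ)/def2-SVP to ωB97M-V/def2-TZVP//B3LYP-D3(BJ)/def2-SVP the barrier, counted from the separated molecules, rises by 4.9 kcal/mol; both barriers are in electronic energy in the gas phase.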